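Reading the drawing: `CCOC(=O)[C@H:9]([CH:7]=[CH2:1])[N+:6](C)(C)[O-:8]` is the ethoxycarbonyl member and `CC(C)[C@@H:9]([CH:7]=[CH2:1])[N+:6](C)(C)[O-:8]` is the isopropyl member. In both, C9 is bonded to one hydrogen, to N6 and to C7, and C7 is the inner carbon of a vinyl group ending in C1. N6 bears two methyl groups and O8, with a formal plus on N6 and a formal minus on O8. The one change is the fourth substituent on C9: ethoxycarbonyl in one member, isopropyl in the other.

The reaction as drawn for the ethoxycarbonyl member: `CCOC(=O)[C@H:9]([CH:7]=[CH2:1])[N+:6](C)(C)[O-:8]>>CCOC(=O)/[CH:9]=[CH:7]\[CH2:1][O:8][N:6](C)C`. C1-O8 forms and C9-N6 breaks, while C7-C9 rises to a double bond and C1-C7 drops to a single bond. C9 is an atom at which a bond breaks, and the varied group stands right on it.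

The forecaster reasoned that the flat ester carbonyl would line up with the forming double bond at C9. It expected the transition state to borrow part of the conjugation of the unsaturated ester product. The forecaster thought the C9-N6 bond would give way more readily beside the carbonyl. The forecaster judged that the isopropyl group would offer none of this and would be harder to place in the transition state. The forecaster concluded that the ethoxycarbonyl member would have the lower barrier, and it guessed a size for the gap.

Energies from here on: energies are given in electronic energy at ωB97M-V/def2-TZVP//B3LYP-D3(BJ)/def2-SVP in the gas phase and a barrier is counted from the reactant at its lowest located minimum, unless something else is named. The blind forecast that the ethoxycarbonyl member would have the lower barrier holds: the barrier in electronic energy above the reactant at its lowest located minimum at ωB97M-V/def2-TZVP//B3LYP-D3(BJ)/def2-SVP in the gas phase for the isopropyl member, 25.3 kcal/mol, is higher than that for the ethoxycarbonyl member, 15.0 kcal/mol. On the size of the gap, the blind forecast of 2.0 kcal/mol for the gap by which the ethoxycarbonyl member would lie below the other, both barriers taken in electronic energy above the reactant at its lowest located minimum at ωB97M-V/def2-TZVP//B3LYP-D3(BJ)/def2-SVP in the gas phase, came out 8.3 kcal/mol too small. The difference between the members: the barrier in electronic energy above the reactant at its lowest located minimum at ωB97M-V/def2-TZVP//B3LYP-D3(BJ)/def2-SVP in the gas phase of the ethoxycarbonyl member lies 10.3 kcal/mol below that of the isopropyl member. Beside that, the barrier in electronic energy above the reactant at its lowest located minimum at B3LYP-D3(BJ)/def2-SVP in the gas phase for the ethoxycarbonyl member, 6.7 kcal/mol, is lower than that for the isopropyl member, 15.0 kcal/mol.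

Now the transition states, one bond at a time. The group sits on C9. The bond to ask about now is C9-N6. C9-N6 at the transition state of the ethoxycarbonyl member, 1.90 Å, is shorter than that bond at the transition state of the isopropyl member, 2.19 Å. For how far each bond has come, the bond orders are of Wiberg's kind, in the IAO basis, at B3LYP-D3(BJ)/def2-SVP. The share of its change in bond order that C9-N6 has made at the transition state of the ethoxycarbonyl member, 36%, is smaller than that at the transition state of the isopropyl member, 58%.

Then the new bond at the vinyl end, C1-O8. C1-O8 at the transition state of the isopropyl member, 2.35 Å, is shorter than that bond at the transition state of the ethoxycarbonyl member, 2.71 Å, and the share of its change in bond order that C1-O8 has made at the transition state of the isopropyl member, 22%, is larger than that at the transition state of the ethoxycarbonyl member, 7%.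

Each member on its own: at the transition state of the ethoxycarbonyl member, C9-N6 is further along than C1-O8, and at the transition state of the isopropyl member, C9-N6 is further along than C1-O8. On the position along the path, the transition state is early in both members.

Where the step ends: the reaction energy in electronic energy between the reactant and the product, each at its lowest located minimum at ωB97M-V/def2-TZVP//B3LYP-D3(BJ)/def2-SVP in the gas phase for the isopropyl member, -14.2 kcal/mol, is higher than that for the ethoxycarbonyl member, -15.4 kcal/mol.

Does the C9-N6 distance at the transition state go along with the barrier here?

In this pair the lower barrier in electronic energy above the reactant at its lowest located minimum at ωB97M-V/def2-TZVP//B3LYP-D3(BJ)/def2-SVP in the gas phase goes with the shorter C9-N6 distance at the transition state.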